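The reactant `CC(C)[C@H]1[O:9][C@H:8]1[CH3:1]` is an epoxide. Its three-membered ring holds O9, C8 and a second carbon that carries an isopropyl group. C8 carries two things outside the ring: the hydrogen H8 and the methyl carbon C1. The labelled reaction is `CC(C)[C@H]1[O:9][C@H:8]1[CH3:1]>>CC(C)[C@H]1[O+:9]=[C-:8]1.[CH4:1]`.

What has to happen can be read from the two sides. C8-C1 breaks, C8-H8 breaks, and C1-H8 forms, so the methyl group departs with H8 as methane, `[CH4:1]`. C1, H8 and C8 are the reacting atoms, and they make a ring of three atoms at the transition state. What stays is `CC(C)[C@@H]1[C-:8]=[O+:9]1`, in which C8 has only two neighbours, bears a formal negative charge and is drawn with a double bond to a positively charged O9.

How high should the barrier be? The forecaster reasoned that the step is a carbene insertion run backwards. It reasoned that such an insertion would meet almost no barrier of its own, so the forward barrier should lie close to the reaction energy. Two bonds would be spent for one gained, and the remaining ring carbene was expected to be costly. The forecaster thought that donation from O9 to C8 would take something off that cost.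

Where should the transition state lie, and in what sequence should the bonds change? The forecaster argued that a step with so costly a product should have a late transition state. It reasoned that C8-C1 would loosen while H8 still bridged the two carbons, and that H8 would be handed to C1 only at the end. From that asynchrony the forecaster expected a path in two stages through a single saddle.

Two conventions are needed now: the level is B3LYP-D3(BJ)/def2-SVP in the gas phase and the energies are given in electronic energy, unless something else is named; a barrier is counted from the minimum at the reactant end of the path; bond orders are Wiberg bond orders in the IAO basis.

What do the three reacting atoms look like on the way up to the saddle? The calculation gives a point there: 25% into the stretch of the path in which the bonds change, the electronic energy at B3LYP-D3(BJ)/def2-SVP in the gas phase stands at 90.3 kcal/mol above the minimum at the reactant end of the path; C1-H8 is 1.69 Å long (bond order 0.10), C8-H8 is 1.11 Å long (0.82), C8-C1 is 2.22 Å long (0.74).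

How high is the top? The calculation gives a barrier of 91.8 kcal/mol in electronic energy above the minimum at the reactant end of the path at B3LYP-D3(BJ)/def2-SVP in the gas phase. On the same geometry the second method gives a barrier of 96.3 kcal/mol in electronic energy above the minimum at the reactant end of the path at ωB97M-V/def2-TZVP//B3LYP-D3(BJ)/def2-SVP in the gas phase. As for the estimate, the blind forecast of 88.0 kcal/mol for the barrier in electronic energy above the minimum at the reactant end of the path at B3LYP-D3(BJ)/def2-SVP in the gas phase came out 3.8 kcal/mol too low.

Where on the path does that top stand? According to the calculation, the transition state lies at 29% of the stretch of the path in which the bonds change. On its position, the blind forecast that the transition state would be late does not hold: judged by how far the bond changes have come, the transition state is early.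

Do the three bonds change in a sequence? The calculation places their midpoints as follows: C8-C1 reaches half of its change at 37% of the stretch of the path in which the bonds change, C8-H8 reaches half of its change at 39% of that stretch, and C1-H8 reaches half of its change at 40% of that stretch. On the sequence, the blind forecast that C8-C1 would change before C8-H8 along the path stays open: the calculation does not settle it. On the form of the path, the forecast that the path would run in two stages does not hold: the path runs in one stage.

What remains to look at is the product end, where methane and the ring fragment part and the distance from C8 to both H8 and C1 is the thing to watch. There the calculation shows that 97% into the stretch of the path in which the bonds change, the electronic energy at B3LYP-D3(BJ)/def2-SVP in the gas phase stands at 64.0 kcal/mol above the minimum at the reactant end of the path; C1-H8 is 1.10 Å long (bond order 0.91), C8-H8 is 1.99 Å long (0.06), C8-C1 is 2.83 Å long (0.06). At this level that point lies well below the saddle, so the reverse step, the carbene insertion, meets a higher barrier than the forecaster guessed.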